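Start with what sits around the reacting carbon. In `FC(F)(F)[CH2:8][Br:5]` the carbon C8 is a methylene that carries the bromine Br5 on one side and a trifluoromethyl group on the other. The partner `[O:2]=[CH:7][O-:1]` is an anion with the formal negative charge drawn on O1. To reach `[O:2]=[CH:7][O:1][CH2:8]C(F)(F)F` and `[Br-:5]`, the bond O1-C8 forms and the bond C8-Br5 breaks, all in the same step.

The forecaster reasoned that an anion with its charge spread over two oxygens should be a weak attacker, while it thought the departing bromide would help. It expected the trifluoromethyl group next to C8 to be the decisive feature. The forecaster argued that the fluorine lone pairs would repel the incoming oxygen and that they would also destabilise the leaving bromide near the top of the climb. A barrier above that of an ordinary primary bromide was therefore expected. For the energy balance the forecaster reasoned that a stronger bond to oxygen would replace the bond to bromine, and it thought the charge would end on a large anion that sits comfortably in a polar medium.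

A word on conventions comes now: what follows is electronic energy at ωB97M-V/def2-TZVP on geometries from B3LYP-D3(BJ)/ma-def2-SVP (with p functions on hydrogen) in a conductor-like polarizable continuum model of acetonitrile wherever nothing else is named, with each barrier counted from the separated molecules; the geometries were optimised in that medium too. For the saddle point the calculation finds a 19.8 kcal/mol barrier in electronic energy above the separated molecules at ωB97M-V/def2-TZVP//B3LYP-D3(BJ)/ma-def2-SVP (with p functions on hydrogen) in a conductor-like polarizable continuum model of acetonitrile. On the height of the climb, the blind forecast of 27.0 kcal/mol for the barrier in electronic energy above the separated molecules at ωB97M-V/def2-TZVP//B3LYP-D3(BJ)/ma-def2-SVP (with p functions on hydrogen) in a conductor-like polarizable continuum model of acetonitrile was 7.2 kcal/mol too high. The two sides of the equation are separated by a -21.5 kcal/mol reaction energy in electronic energy between the separate, relaxed molecules of the two sides at ωB97M-V/def2-TZVP//B3LYP-D3(BJ)/ma-def2-SVP (with p functions on hydrogen) in a conductor-like polarizable continuum model of acetonitrile. The blind forecast of -11.0 kcal/mol for the reaction energy in electronic energy between the separate, relaxed molecules of the two sides at ωB97M-V/def2-TZVP//B3LYP-D3(BJ)/ma-def2-SVP (with p functions on hydrogen) in a conductor-like polarizable continuum model of acetonitrile was 10.5 kcal/mol too high.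

That one saddle point can be quoted in other kinds of energy. Taking the vibrations in, going from electronic energy to electronic energy with zero-point energy at B3LYP-D3(BJ)/ma-def2-SVP (with p functions on hydrogen) in a conductor-like polarizable continuum model of acetonitrile moves the barrier, counted from the separated molecules, by 0.6 kcal/mol, which counts as about the same. The enthalpy of activation is the heat content of the transition state minus that of the starting materials, thermal energy at the chosen temperature included. Computed that way, the step has a 20.2 kcal/mol barrier in enthalpy above the separated molecules at ωB97M-V/def2-TZVP//B3LYP-D3(BJ)/ma-def2-SVP (with p functions on hydrogen) in a conductor-like polarizable continuum model of acetonitrile. The free energy is another matter, and here the result is a 30.9 kcal/mol barrier in free energy (harmonic, 1 atm) above the separated molecules at ωB97M-V/def2-TZVP//B3LYP-D3(BJ)/ma-def2-SVP (with p functions on hydrogen) in a conductor-like polarizable continuum model of acetonitrile. With the soft vibrations handled differently one gets a 31.7 kcal/mol barrier in free energy (low modes after Grimme, 1 atm) above the separated molecules at ωB97M-V/def2-TZVP//B3LYP-D3(BJ)/ma-def2-SVP (with p functions on hydrogen) in a conductor-like polarizable continuum model of acetonitrile. Changing the standard state as well leaves a 29.8 kcal/mol barrier in free energy (low modes after Grimme, 1 M) above the separated molecules at ωB97M-V/def2-TZVP//B3LYP-D3(BJ)/ma-def2-SVP (with p functions on hydrogen) in a conductor-like polarizable continuum model of acetonitrile.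

The remaining question is where the count begins. The two partners can meet in a complex ahead of the substitution, and from there the optimised structures give a 23.2 kcal/mol barrier in electronic energy above the complex of the two partners at ωB97M-V/def2-TZVP//B3LYP-D3(BJ)/ma-def2-SVP (with p functions on hydrogen) in a conductor-like polarizable continuum model of acetonitrile. On the geometry method itself, counted from the complex of the two partners the barrier in electronic energy at B3LYP-D3(BJ)/ma-def2-SVP (with p functions on hydrogen) in a conductor-like polarizable continuum model of acetonitrile is 3.0 kcal/mol higher than counted from the separated molecules. One caution: in a basis of this size each partner borrows the other's basis functions once the two are close, which lowers the complex and the transition state by a few kcal/mol against the separated molecules (basis-set superposition).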